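Start with what you can read off the drawing. Here is the first ketone, with its reacting atoms labelled: `C[Si:5](C)(C)[CH2:4][C:7](C1CC1)=[O:8]`. Here is the second: `C[Si:5](C)(C)[CH2:4][C:7](C1OCCO1)=[O:8]`. In both, a silicon with three methyl groups, Si5, sits on the methylene carbon C4. C4 is bonded to the carbonyl carbon C7, and C7 carries the oxygen O8. What happens to these atoms? Read the whole step for the first ketone: `C[Si:5](C)(C)[CH2:4][C:7](C1CC1)=[O:8]>>C[Si:5](C)(C)[O:8][C:7](C1CC1)=[CH2:4]`. Si5-O8 forms, Si5-C4 breaks, C4-C7 rises to a double bond and C7-O8 drops to a single bond.

Where is the one change? It is the group on C7, a reacting atom that gains no bond and loses none. One member has an all-carbon cyclopropyl ring there. In the other, the 1,3-dioxolan-2-yl ring is attached through a carbon that carries two ring oxygens.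

What would you expect from the structures alone? The forecaster reasoned that the cyclopropyl group would stabilise the ketone through conjugation with the carbonyl, and that this would add to the energy needed to reach the transition state. The forecaster argued that the 1,3-dioxolan-2-yl group would act as a sigma acceptor and leave C7 better able to take up enolate-like charge, mistaking C7 for a site of that charge, which in an enolate sits on the end atoms, here O8 and C4. The forecaster pictured one ring oxygen near the silicon as a weak extra contact. The forecaster concluded that the 1,3-dioxolan-2-yl member would have the lower barrier, and it guessed a size for the gap.

Barriers are counted from the reactant at its lowest located minimum; unless something else is named they are given in electronic energy, in the gas phase, at ωB97M-V/def2-TZVP//B3LYP-D3(BJ)/def2-SVP. On the direction of the effect, the blind forecast that the 1,3-dioxolan-2-yl member would have the lower barrier does not hold: the barrier in electronic energy above the reactant at its lowest located minimum at ωB97M-V/def2-TZVP//B3LYP-D3(BJ)/def2-SVP in the gas phase for the 1,3-dioxolan-2-yl member, 33.0 kcal/mol, is higher than that for the cyclopropyl member, 30.6 kcal/mol. The blind forecast of 2.0 kcal/mol for the gap by which the 1,3-dioxolan-2-yl member would lie below the other, both barriers taken in electronic energy above the reactant at its lowest located minimum at ωB97M-V/def2-TZVP//B3LYP-D3(BJ)/def2-SVP in the gas phase, came out 4.4 kcal/mol too large. Set the two members side by side and, in the calculation, the barrier in electronic energy above the reactant at its lowest located minimum at ωB97M-V/def2-TZVP//B3LYP-D3(BJ)/def2-SVP in the gas phase of the 1,3-dioxolan-2-yl member lies 2.4 kcal/mol above that of the cyclopropyl member.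

Now you turn to the two transition states, one bond at a time. Which bond do you ask about? You take the new bond to O8, the oxygen on C7. In the optimised structures, Si5-O8 at the transition state of the 1,3-dioxolan-2-yl member, 2.03 Å, is longer than that bond at the transition state of the cyclopropyl member, 1.97 Å. And the bond that breaks, with the rest of the progress? For how far each bond has come, bond orders are Wiberg bond orders in the IAO basis, at B3LYP-D3(BJ)/def2-SVP. The two members are about the same in the Si5-C4 distance, the share of its change in bond order that Si5-O8 has made and the share of its change in bond order that Si5-C4 has made, all at the transition state. How evenly do the two bonds at silicon move? Si5-C4 and Si5-O8 are about equally far along at the transition state of the cyclopropyl member. Where on the path does the saddle point stand? The transition state is central in both members.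

Where does the step end? As computed, the reaction energy in electronic energy between the separate, relaxed molecules of the two sides at ωB97M-V/def2-TZVP//B3LYP-D3(BJ)/def2-SVP in the gas phase for the 1,3-dioxolan-2-yl member, -11.2 kcal/mol, is lower than that for the cyclopropyl member, -7.4 kcal/mol. And what about the level used for the geometries? The barrier in electronic energy above the reactant at its lowest located minimum at B3LYP-D3(BJ)/def2-SVP in the gas phase for the cyclopropyl member, 34.1 kcal/mol, is lower than that for the 1,3-dioxolan-2-yl member, 37.2 kcal/mol.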